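The question: what barrier does this step have at each level of theory, and how far does each single point lie from the level of the geometry?

In `C=CC[N+:6](=[CH2:9])[O-:1].CC(=O)N(C)[CH:2]=[CH2:3]>>C=CC[N:6]1[CH2:9][C@H:2](N(C)C(C)=O)[CH2:3][O:1]1`, N6 of the first molecule carries an allyl group and a double bond to the methylene carbon C9, and it also holds O1, which bears the formal negative charge. In the second molecule, C3 is a terminal methylene and C2 carries an amide nitrogen that also bears a methyl group and an acetyl group. Two bonds must form, C9-C2 and O1-C3, while C9-N6 and C2-C3 each drop to a single bond. The product holds a ring of five atoms: N6, C9, C2, C3 and O1.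

As drawn, from left to right, this step is a 1,3-dipolar cycloaddition of a nitrone to an alkene.

At the saddle point the reacting atoms form a ring of five atoms, and the structure is endo. The saddle point and the minima on both sides were optimised at B3LYP-D3(BJ)/def2-SVP, and every other level is a single point on those geometries. How high is the barrier at each level? What does the reaction energy come to? By how much does each single point shift the barrier?

The setting, unless another is named: electronic energy, B3LYP-D3(BJ)/def2-SVP, the gas phase, with a barrier measured from the separated molecules. For the geometry's own level, the calculation arrives at a 12.4 kcal/mol barrier above the separated molecules, in electronic energy at B3LYP-D3(BJ)/def2-SVP in the gas phase. The first single point yields a 21.9 kcal/mol barrier above the separated molecules, in electronic energy at B3LYP/6-31G(d)//B3LYP-D3(BJ)/def2-SVP in the gas phase. The second shows an 18.0 kcal/mol barrier above the separated molecules, in electronic energy at B3LYP-D3(BJ)/def2-TZVP//B3LYP-D3(BJ)/def2-SVP in the gas phase. The third brings a 16.9 kcal/mol barrier above the separated molecules, in electronic energy at M06-2X/6-311+G(d,p)//B3LYP-D3(BJ)/def2-SVP in the gas phase. The remaining two stand at a 17.9 kcal/mol barrier above the separated molecules, in electronic energy at ωB97M-V/def2-TZVP//B3LYP-D3(BJ)/def2-SVP in the gas phase and at a 14.0 kcal/mol barrier above the separated molecules, in electronic energy at ωB97X-D/def2-SVP//B3LYP-D3(BJ)/def2-SVP in the gas phase.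

Now the product side of the path. The geometry's own level has a reaction energy that comes to -25.2 kcal/mol between the separate, relaxed molecules of the two sides, in electronic energy at B3LYP-D3(BJ)/def2-SVP in the gas phase. The first single point yields a reaction energy that comes to -20.7 kcal/mol between the separate, relaxed molecules of the two sides, in electronic energy at B3LYP/6-31G(d)//B3LYP-D3(BJ)/def2-SVP in the gas phase. The second shows a reaction energy that comes to -18.0 kcal/mol between the separate, relaxed molecules of the two sides, in electronic energy at B3LYP-D3(BJ)/def2-TZVP//B3LYP-D3(BJ)/def2-SVP in the gas phase. The third brings a reaction energy that comes to -29.7 kcal/mol between the separate, relaxed molecules of the two sides, in electronic energy at M06-2X/6-311+G(d,p)//B3LYP-D3(BJ)/def2-SVP in the gas phase. The remaining two stand at a reaction energy that comes to -29.2 kcal/mol between the separate, relaxed molecules of the two sides, in electronic energy at ωB97M-V/def2-TZVP//B3LYP-D3(BJ)/def2-SVP in the gas phase and at a reaction energy that comes to -32.7 kcal/mol between the separate, relaxed molecules of the two sides, in electronic energy at ωB97X-D/def2-SVP//B3LYP-D3(BJ)/def2-SVP in the gas phase.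

That leaves the shifts of the barrier, level by level and in the same order. To begin with, in electronic energy in the gas phase, the change from B3LYP-D3(BJ)/def2-SVP to B3LYP/6-31G(d)//B3LYP-D3(BJ)/def2-SVP raises the barrier, counted from the separated molecules, by 9.5 kcal/mol. Next, in electronic energy in the gas phase, the change from B3LYP-D3(BJ)/def2-SVP to B3LYP-D3(BJ)/def2-TZVP//B3LYP-D3(BJ)/def2-SVP raises the barrier, counted from the separated molecules, by 5.6 kcal/mol. Then, in electronic energy in the gas phase, the change from B3LYP-D3(BJ)/def2-SVP to M06-2X/6-311+G(d,p)//B3LYP-D3(BJ)/def2-SVP raises the barrier, counted from the separated molecules, by 4.5 kcal/mol. For the fourth single point, in electronic energy in the gas phase, the change from B3LYP-D3(BJ)/def2-SVP to ωB97M-V/def2-TZVP//B3LYP-D3(BJ)/def2-SVP raises the barrier, counted from the separated molecules, by 5.5 kcal/mol. Finally, in electronic energy in the gas phase, the change from B3LYP-D3(BJ)/def2-SVP to ωB97X-D/def2-SVP//B3LYP-D3(BJ)/def2-SVP raises the barrier, counted from the separated molecules, by 1.6 kcal/mol.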